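What does the transition state between the substrate and the allyl bromide look like, and how high is its barrier?

The reaction as drawn is `c1([C@@H]2CCC[N:7]2[C@H](C(=O)N)C)ccc(OCc2c(cccc2)F)cc1.[CH2:4](C=C)[Br:5]>>C=C[CH2:4][N@@+:7]1([C@@H](C)C(N)=O)CCC[C@H]1c1ccc(OCc2ccccc2F)cc1.[Br-:5]`. As drawn, the step is a substitution of halide by a tertiary amine.

Read from the structures, N7 is the nitrogen of a five-membered ring. It carries three carbons: two ring carbons and the carbon that bears the methyl and primary amide groups. One of the two ring carbons also holds a benzene ring, and the para oxygen on that ring links to a benzyl group with an ortho fluorine. C4 is a methylene carbon between Br5 and a vinyl group. One bond forms, N7-C4, and one breaks, C4-Br5. In the product N7 bears four carbons and a formal positive charge, and Br5 stands apart as bromide, an anion.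

Three things are open. How close are N7 and C4 at the saddle point, and how long is C4-Br5 there? How nearly in line are the three atoms? Which partner gives up charge?

The allyl bromide has C4-Br5 of length 1.96 Å at the start of the path. The forming and breaking bonds show N7-C4 at 2.02 Å and C4-Br5 at 2.59 Å in the transition state. The new bond in the product measures an N7-C4 distance of 1.53 Å at the product end. The three reacting atoms make an angle N7-C4-Br5 of 160° in the transition structure.

For the electronic picture, GFN2-xTB yielded both the charges and the Wiberg bond orders. What bond orders go with those distances? The calculation returns an N7-C4 bond order of 0.36 in the transition structure, beside a C4-Br5 bond order of 0.42. And the charge? The substrate has given up charge at the transition state, and the allyl bromide has taken up charge at the saddle point.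

That leaves the height of the step. For this question, numbers mean gas-phase free energy (298 K and 1 atm, low modes treated after Grimme), measured from the separate molecules, where nothing else is named. Behind both energies and geometries stands OrbMol v2, a neural network potential. This step carries a 40.6 kcal/mol barrier. The barrier belongs to one starting conformer. The potential imitates ωB97M-V in def2-TZVPD.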